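Look at the board, everyone, here is today's reaction: `C[S@@:2](=[O:6])[C:1](C)(C)[CH2:5]C1OCCO1>>C[S:2][OH:6].C[C:1](C)=[CH:5]C1OCCO1`. The forecaster's first thought on seeing these structures was that the two methyl groups on C1 should weaken the departing carbon-sulfur bond. As drawn, from left to right, this step is a sulfoxide syn elimination. Read the drawing with me. S2 carries O6, a methyl group and C1, while C1 carries two methyl groups and C5, and C5 carries H5 and the dioxolane ring. What has to happen? H5-O6 forms, H5-C5 breaks, C1-S2 breaks, S2-O6 drops to a single bond, and C1-C5 rises to a double bond. Take your pen and keep the labels in front of you; every bond below goes by its atom labels.

The forecaster reasoned that the new double bond would be trisubstituted and that this should lower the barrier. It expected the dioxolane ring to acidify H5 slightly and so to help the hydrogen move across. How high should the climb be, then? The forecaster judged that these effects would put it a little below the barrier of a plain sulfoxide. And the geometry? The forecaster expected the carbon-sulfur bond to be stretched well beyond its starting length. H5 should stand near the midpoint between C5 and O6, with H5-C5 stretched to match. The forecaster concluded that a hydrogen near that midpoint and a partly broken carbon-sulfur bond would make the transition state central.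

Now let us see what the calculation does with this. How many stages does the path have? The path has a single stage. The saddle point on it shows a single imaginary frequency of 1043i cm-1. Which bonds carry that mode? Of the stretching of the three forming and breaking bonds in the imaginary mode, H5-O6 makes up 52%, and of the stretching of the three forming and breaking bonds in the imaginary mode, H5-C5 makes up 48%. For the carbon-sulfur bond, of the stretching of the three forming and breaking bonds in the imaginary mode, C1-S2 makes up 0%.

Turn to the lengths and start with C1-S2, the bond that breaks. The optimised structures give you C1-S2 at 1.93 Å at the reactant end of the path and C1-S2 at 2.52 Å at the transition state. The forecast of 2.30 Å for C1-S2 turned out 0.22 Å too short. What about the bond that gives up H5? Here you find H5-C5 at 1.10 Å at the reactant end of the path and H5-C5 at 1.32 Å at the transition state. The forecast of 1.35 Å for H5-C5 turned out 0.03 Å too long, which counts as a hit. And where is H5 headed? The saddle point has H5-O6 at 1.28 Å, and the path ends with H5-O6 at 0.98 Å at the product end of the path. One angle is worth a look as well: the saddle point has an angle H5-C5-C1-S2 of -8° at the transition state.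

How far have these bonds come? The charges are IAO charges and the bond orders are of Wiberg's kind, in the IAO basis, at B3LYP-D3(BJ)/def2-SVP. At the saddle point you read H5-O6 with a bond order of 0.41 at the transition state, H5-C5 with a bond order of 0.48 and C1-S2 with a bond order of 0.35. Beside these three stands C5-C1 with a bond order of 1.32. Compare the two breaking bonds: the bond order of H5-C5 at the transition state, 0.48, is larger than that of C1-S2, 0.35. In terms of progress, H5-O6 stands at 48% of its change in bond order at the transition state, H5-C5 stands at 50% of its change in bond order and C1-S2 stands at 56% of its change in bond order. The three forming and breaking bonds have made 51% of their change in bond order on average, and the step shows a synchronicity of 0.95 at the transition state. Where on the path does that put the transition state? The blind forecast that the transition state would be central holds: the transition state is central. What about the two bonds at H5? Along the path H5-C5 and H5-O6 change together, and at the transition state, H5-C5 and H5-O6 are about equally far along.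

Where does the charge sit? On the sulfur you find 0.98 e on S2 at the reactant end of the path and 0.57 e on S2 at the transition state. On the oxygen you see -0.87 e on O6 at the reactant end of the path and -0.71 e on O6 at the transition state. The carbon at the other end of that breaking bond has -0.06 e on C1 at the reactant end of the path and 0.08 e on C1 at the transition state.

That leaves the energies. Unless something else is named, an energy here is a free energy (low modes after Grimme, 1 atm) at ωB97M-V/def2-TZVP on geometries from B3LYP-D3(BJ)/def2-SVP in the gas phase and a barrier is counted from the minimum at the reactant end of the path. The step as a whole comes with a reaction energy of 4.0 kcal/mol at ωB97M-V/def2-TZVP//B3LYP-D3(BJ)/def2-SVP in the gas phase, in free energy (low modes after Grimme, 1 atm), between the minima at the two ends of the path. And the climb to the saddle point, how high is that? One set of structures, the saddle point and the minima on both sides as optimised at B3LYP-D3(BJ)/def2-SVP, gives a barrier in free energy (low modes after Grimme, 1 atm) above the minimum at the reactant end of the path in the gas phase of 14.7 kcal/mol at B3LYP-D3(BJ)/def2-SVP, 18.4 kcal/mol at B3LYP-D3(BJ)/6-31G(d), 21.8 kcal/mol at M06-2X/6-31G(d), 19.7 kcal/mol at ωB97X-D/def2-SVP and 26.2 kcal/mol at ωB97M-V/def2-TZVP. The blind forecast of 24.0 kcal/mol for the barrier in free energy (low modes after Grimme, 1 atm) above the minimum at the reactant end of the path at ωB97M-V/def2-TZVP//B3LYP-D3(BJ)/def2-SVP in the gas phase turned out 2.2 kcal/mol too low.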